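`[cH:7]1[cH:11][n:1][n:5][cH:10][n:9]1.C/[CH:2]=[CH:4]/C(F)(F)F`

A methyl group sits on C2 and a trifluoromethyl group on C4 of the alkene `C/[CH:2]=[CH:4]/C(F)(F)F`. In the six-membered ring `[cH:7]1[cH:11][n:1][n:5][cH:10][n:9]1`, C10 stands between N5 and N9, while C11 stands between N1 and C7, and each of these two ring carbons carries one hydrogen. The step as drawn reads `[cH:7]1[cH:11][n:1][n:5][cH:10][n:9]1.C/[CH:2]=[CH:4]/C(F)(F)F>>C[C@H:2]1[C@H:10]2[N:5]=[N:1][C@H:11]([CH:7]=[N:9]2)[C@@H:4]1C(F)(F)F`. As drawn, from left to right, this step is a Diels-Alder reaction of an azine with an alkene or allene. Two bonds form, C11-C4 and C10-C2. In the drawn adduct, C10 and C11 are bridgeheads joined by three bridges: N5 and N1, N9 and C7, C2 and C4. N1-N5 rises to a double bond, C7-N9 rises to a double bond, and C4-C2 drops to a single bond.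

From these structures the forecaster reasoned that the ring would be short of electron density and that the alkene would have to supply it. The methyl group on C2 should help a little, but the trifluoromethyl group on C4 should pull density away from the double bond. The forecaster concluded that the orbital match would be weak and that the reaction would pay for it in its barrier. The forecaster mistook C10, with two nitrogens beside it, for the most electrophilic ring carbon, which in this triazine is C7, and expected C11 to be less activated than C10. On the alkene, C2 should be the more accessible end, given its small methyl group. The forecaster argued that both factors would bring C10-C2 on before C11-C4. The forecaster judged that the poor match would place the transition state in the central part of the path. A single stage through one saddle would be expected, with no intermediate.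

Turning to the path, unless the sentence names something else, read every energy as electronic energy at B3LYP-D3(BJ)/def2-SVP in the gas phase and every barrier as measured from the complex of the two partners. Bond orders are Wiberg bond orders in the IAO basis and charges are IAO charges. The contacts to watch on the way up are C11-C4 and C10-C2: the point at 50% of the stretch of the path in which the bonds change has an electronic energy at B3LYP-D3(BJ)/def2-SVP in the gas phase of 24.5 kcal/mol above the complex of the two partners, with 2.17 Å for C11-C4 (bond order 0.35), 2.19 Å for C10-C2 (0.33). Where does the transition state lie? The transition state is reached at 54% of the stretch of the path in which the bonds change. The blind forecast that the transition state would be central holds: the two forming bonds have made 42% of their change in bond order at the transition state, on average: by that measure (under 40% early, over 60% late) it is central; where it lies on the way, in per cent of the stretch, is another measure.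

How high does that saddle point stand? The calculation gives a barrier that comes to 26.6 kcal/mol above the complex of the two partners, in electronic energy at ωB97M-V/def2-TZVP//B3LYP-D3(BJ)/def2-SVP in the gas phase. Beside it stands a barrier that comes to 24.7 kcal/mol above the complex of the two partners, in electronic energy at B3LYP-D3(BJ)/def2-SVP in the gas phase. The blind forecast of 29.0 kcal/mol for the barrier in electronic energy above the complex of the two partners at B3LYP-D3(BJ)/def2-SVP in the gas phase proved 4.3 kcal/mol too high.

Do C11-C4 and C10-C2 change one after the other? The blind forecast that C10-C2 would change before C11-C4 along the path does not hold: along the path C11-C4 and C10-C2 change together. Bond by bond, C11-C4 has made half of its change by 59% of the stretch of the path in which the bonds change, and C10-C2 has made half of its change by 60% of that stretch. On the form of the profile as a whole, the blind forecast that the path would run in one stage holds: along the path the bonds change in one stage.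

The descent brings us to the same two atom pairs, C11-C4 and C10-C2: the point at 99% of the stretch of the path in which the bonds change has an electronic energy at B3LYP-D3(BJ)/def2-SVP in the gas phase of 1.3 kcal/mol below the complex of the two partners, with 1.67 Å for C11-C4 (bond order 0.89), 1.67 Å for C10-C2 (0.88). The point at 99% of that stretch is not the path's end: its energy stands 7.6 kcal/mol above the minimum at the product end of the path. The step as a whole has a reaction energy that comes to -8.9 kcal/mol between the minima at the two ends of the path, in electronic energy at B3LYP-D3(BJ)/def2-SVP in the gas phase. For steps of this kind the more reliable ωB97M-V/def2-TZVP puts the reaction energy about 6 kcal/mol lower than B3LYP-D3(BJ)/def2-SVP does, which would make it about -15 kcal/mol for this step.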